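How high is the barrier at the amide of each of these two molecules? The drawings come first: `COc1ccc(CC[CH2:3][C:6](=[O:1])[N:2]2[C@H:4](c3ccccc3)CN(/C(=N/C#N)Nc3ccccc3C)C[CH2:5]2)cc1OC`, compound P, and `COc1cc(/C=[CH:12]/[C:11]([N:8]2[CH2:7]C(C(=O)N3CCCCC3)[CH2:10]2)=[O:9])ccc1OCc1ccccc1`, compound Q. In each the step is a turn around the bond from carbon to nitrogen of a tertiary amide. At that bond the two share one pattern: a carbonyl carbon bearing an oxygen and a carbon chain, joined to a ring nitrogen whose other neighbours are ring carbons. In compound P, C6 carries O1 and the methylene C3, the end of a saturated chain running to a dimethoxyphenyl ring, and N2 belongs to a piperazine ring. Both energies and geometries come from OrbMol v2, a neural network potential. In compound Q, C11 carries O9 and C12, an alkene carbon leading to an aryl ring with methoxy and benzyloxy groups, and N8 belongs to an azetidine ring. Around the nitrogen the drawings also part: C4 of compound P bears a phenyl group while C5 is a methylene, whereas C7 and C10 of compound Q are both methylenes. Farther out, the second piperazine nitrogen bears a cyanoguanidine with a tolyl group, and the azetidine carbon opposite N8 bears a piperidine amide. The molecules differ in more than the groups beside the axis.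

In the form it leaves C5 of compound P stands on the side of O1, and in the form it reaches C4 does. Gas-phase electronic energy is meant, measured from the first minimum. The path crosses a saddle point 17.1 kcal/mol above the start for compound P. A single starting conformer stands behind each barrier. The second minimum of compound P sits 1.6 kcal/mol above the first, leaving a barrier of 15.5 kcal/mol for the way back of compound P. The geometry of that crossing begins at the axis. At the saddle point C6-N2 of compound P comes to 1.45 Å; it is 1.37 Å in the form it leaves and 1.37 Å in the form it reaches. At the transition state the sum of the three bond angles at N2 of compound P comes to about 335°; it is 360° in the form it leaves and 359° in the form it reaches. The torsion O1-C6-N2-C5 of compound P moves from about 0° through 66° in the transition state to about 175°, and the torsion angle O1-C6-N2-C4 of compound P reads -62° in the transition state, against about 180° in the form it leaves and about 5° in the form it reaches. At the saddle point both groups on N2 of compound P lean toward O1, one on each face of the carbonyl plane. At the transition state C6-O1 of compound P comes to 1.20 Å; it is 1.22 Å in the form it leaves and 1.22 Å in the form it reaches, and in the form it leaves C6-C3 of compound P is 1.52 Å, at the transition state 1.50 Å, in the form it reaches 1.52 Å.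

Compound Q follows in the same order. In the form it leaves C7 of compound Q stands on the side of O9, and in the form it reaches C10 does. C7 and C10 of compound Q are alike in the drawing, so any gap between the ends comes from the shape of the rest. Its rotation passes through a saddle point 11.8 kcal/mol above the start for compound Q, and the end of compound Q lies 1.2 kcal/mol above the start. C11-N8 of compound Q moves from 1.37 Å through 1.44 Å in the transition state to 1.37 Å. The group joined through C12-C11 of compound Q turns as well, carrying the alkene and the aryl ring at its far end. OrbMol v2 was built to copy ωB97M-V in def2-TZVPD. The comparison sets a piperazine nitrogen with a phenyl-bearing neighbour beside an azetidine nitrogen with two methylene neighbours. One saddle point was computed in each molecule, and more may exist. Each saddle energy is counted from the first minimum of its own molecule, and the two are then set side by side. From compound Q to compound P the barrier goes up by 5.3 kcal/mol.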